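I read the drawing before anything else. The reactant is `C[C@@H:5]([O:2]O)[CH2:9][O:3]N`. C5 carries a methyl group, a hydrogen, and the oxygen O2, which belongs to a hydroperoxy group. Next to it sits C9, a methylene carbon. C9 carries the oxygen O3, and O3 is bonded to an amino nitrogen. C5 and C9 are bonded to each other.

Now the product, `C[C@H:5]([O:3]N)[CH2:9][O:2]O`. Here O3 sits on C5 and O2 sits on C9. The two oxygen groups have swapped carbons. I list what that demands. C5-O2 breaks. C9-O3 breaks. C5-O3 forms. C9-O2 forms. That makes four changing bonds and four reacting atoms, two carbons and two oxygens, arranged as a four-membered ring at the saddle point. No hydrogen changes its place and the carbon chain is the same on both sides.

What would one expect from this alone? The forecaster reasoned that two carbon-oxygen single bonds would have to stretch while their replacements were only partly made. It reasoned that neither oxygen would get help from a pi system, and that the methyl group on C5 should give only weak support to positive character there. From this it expected an expensive step. The forecaster argued that the secondary C5 should tolerate positive character better than the primary C9. It therefore expected long contacts around C5 and tight ones around C9. The forecaster thought that O2 would be well suited to bonding at the primary carbon, so it expected C9-O2 to be the more developed of the two forming bonds.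

I turn to the geometry of the saddle point. The calculation gives 2.11 Å for C5-O3 and 1.95 Å for C9-O2 and 2.12 Å for C5-O2 and 1.93 Å for C9-O3 at the transition state. On the forming contact at the methyl-bearing carbon: the forecast of 2.20 Å for C5-O3 was 0.09 Å too long, which counts as a hit. On the forming contact at the methylene carbon: the forecast of 2.05 Å for C9-O2 was 0.10 Å too long, which counts as a hit.

Lengths alone do not tell me how far each bond has changed. I need bond orders, and a word on what they mean here: charges are IAO charges and bond orders are Wiberg bond orders in the IAO basis, at B3LYP-D3(BJ)/def2-SVP on the data set's geometries. For the forming pair the calculation says that C5-O3 has made 30% of its change in bond order at the transition state, and C9-O2 has made 37% of its change in bond order. For the breaking pair it says that C5-O2 has made 72% of its change in bond order, and C9-O3 has made 61% of its change in bond order. I set breaking against forming at C5: at the transition state, C5-O2 is further along than C5-O3. I do the same at C9: at the transition state, C9-O3 is further along than C9-O2. On the two forming bonds against each other: the blind forecast that C9-O2 would be further along than C5-O3 at the transition state has the numbers leaning in its favour: they put C9-O2 ahead, though not by enough on every measure for a firm call.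

Where does the saddle point stand between the two sides? The calculation says that on average the four forming and breaking bonds stand at 50% of their change in bond order at the transition state, and the transition state is central.

Do the carbons carry positive charge there? The calculation finds C5 with a charge of 0.11 e at the transition state and C9 with a charge of -0.01 e. The oxygens show up as O2 with a charge of -0.36 e and O3 with a charge of -0.43 e.

Only now do I ask about the height. The convention comes with it: the level is B3LYP-D3/TZVP in the gas phase and the energies are given in electronic energy, unless something else is named; a barrier is counted from the reactant as the data set optimised it on its own. Bond orders and charges are ours, at B3LYP-D3(BJ)/def2-SVP on the geometries of the RGD1 data set; the energies are that set's own, at B3LYP-D3/TZVP; the set assigned the saddle point to this reaction with a trained classifier, and it reports no path followed from it at a DFT level. The calculation gives a barrier of 68.3 kcal/mol in electronic energy at B3LYP-D3/TZVP in the gas phase (above the reactant as the data set optimised it on its own). On the barrier: the blind forecast of 50.0 kcal/mol for the barrier in electronic energy at B3LYP-D3/TZVP in the gas phase (above the reactant as the data set optimised it on its own) was 18.3 kcal/mol too low.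

How do the two sides compare? Both hold the same kinds of bonds in the drawing. The calculation gives a -0.1 kcal/mol reaction energy in electronic energy at B3LYP-D3/TZVP in the gas phase (between the molecules of the two sides, each as the data set optimised it on its own). For the way back the calculation gives a reverse barrier of 68.4 kcal/mol in electronic energy at B3LYP-D3/TZVP in the gas phase (above the product as the data set optimised it on its own).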